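Read the reactant `C[C@@H:6]([OH:2])[C@:8](C)(O)[N:3](C)O` as drawn. Two neighbouring carbons carry all the functionality. C8 holds a methyl group, a hydroxyl group and the nitrogen N3, which itself bears a methyl group and a hydroxyl group. C6 next door holds a methyl group, a hydrogen and the hydroxyl oxygen O2. In the product `C[C@H:6]([N:3](C)O)[C:8](C)(O)[OH:2]` the two heteroatoms have swapped carbons. N3 now sits on C6, and O2 sits on C8 beside the hydroxyl group that was there in the reactant, so that carbon carries two hydroxyl groups.

Four bonds change between the two pictures. C6-N3 forms and C8-O2 forms. C6-O2 breaks and C8-N3 breaks. The four reacting atoms, C6, C8, N3 and O2, make up a ring of four at the transition state.

What would a chemist expect from the drawings alone? The forecaster pictured a double migration in which each heteroatom bridges the two carbons. It reasoned that two strong bonds to carbon have to be weakened at once while the new ones give back only part of the cost, so the barrier should be high. The forecaster thought that the lone pairs on N3 and O2 would help somewhat. It reasoned that the hydroxyl group on C8 and the two methyl groups would support positive character on the carbons, so it expected the barrier to be eased a little. The forecaster expected each bridging atom to sit closer to the carbon it leaves, so that C6-N3 would be the longer and C8-N3 the shorter of the two nitrogen contacts. It judged that the breaking bond would have given up a greater share of its order than the forming bond had won, so it guessed C8-N3 to be further along than C6-N3.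

Now the geometry. The calculated saddle point shows lengths of 2.18 Å for C6-N3 and 2.10 Å for C8-O2 and 1.89 Å for C6-O2 and 2.52 Å for C8-N3 at the transition state. On the new contact of nitrogen: the forecast of 2.05 Å for C6-N3 is 0.13 Å shorter than the calculated value and counts as a hit. On the old one: the forecast of 1.95 Å for C8-N3 is 0.57 Å shorter than the calculated value. The guess that N3 would sit closer to the carbon it leaves does not hold: C8-N3 is the longer of the two nitrogen contacts.

Distances are one view of a changing bond, and bond orders are the other. A word on terms: by bond order is meant the Wiberg bond order in the IAO basis, by charge the IAO charge, at B3LYP-D3(BJ)/def2-SVP on the data set's geometries. For the two bonds that break, the bond order of C6-O2 at the transition state, 0.43, is larger than that of C8-N3, 0.14. For the two that form, the bond order of C6-N3 at the transition state, 0.30, is larger than that of C8-O2, 0.24. On how far the nitrogen bonds have changed: C8-N3 has made 87% of its change in bond order at the transition state, and C6-N3 has made 29% of its change in bond order. On the oxygen bonds: C6-O2 has made 57% of its change in bond order, and C8-O2 has made 23% of its change in bond order. On the two nitrogen bonds set against each other: the blind forecast that C8-N3 would be further along than C6-N3 at the transition state holds: C8-N3 is further along than C6-N3 at the transition state. Over all four, the four forming and breaking bonds have made 49% of their change in bond order on average at the transition state, and the transition state is central.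

Where does the charge sit when C8 has let go of nitrogen to this degree? The calculation gives C8 with a charge of 0.41 e at the transition state and N3 with a charge of -0.33 e. On the other pair it gives C6 with a charge of 0.07 e and O2 with a charge of -0.67 e.

That leaves the energies. For these, the level is B3LYP-D3/TZVP in the gas phase and the energies are given in electronic energy, unless something else is named; a barrier is counted from the reactant as the data set optimised it on its own. The saddle point and the energies, at B3LYP-D3/TZVP, come from the RGD1 data set, which assigned the saddle point to this reaction with a trained classifier and reports no path followed from it at a DFT level; ours, on the data set's geometries, are the bond orders and charges, at B3LYP-D3(BJ)/def2-SVP. How high is the climb? The calculation gives a barrier of 77.6 kcal/mol in electronic energy at B3LYP-D3/TZVP in the gas phase (above the reactant as the data set optimised it on its own). On that height: the blind forecast of 47.0 kcal/mol for the barrier in electronic energy at B3LYP-D3/TZVP in the gas phase (above the reactant as the data set optimised it on its own) lies 30.6 kcal/mol under the calculated value. For the two sides of the swap the calculation gives a reaction energy of -3.1 kcal/mol in electronic energy at B3LYP-D3/TZVP in the gas phase (between the molecules of the two sides, each as the data set optimised it on its own). For the way back it gives an 80.7 kcal/mol reverse barrier in electronic energy at B3LYP-D3/TZVP in the gas phase (above the product as the data set optimised it on its own).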